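`C[C:6](=O)[O:5]/[CH:1]=[C:2](/CC#N)[C:4](C)=[O:8]>>C[C:6](=O)[O:8]/[C:4](C)=[C:2](/CC#N)[CH:1]=[O:5]`

`C[Si](C)(C)/[C:2](=[CH:1]/[O:5][C:6](C)=O)[C:4](C)=[O:8]>>C[Si](C)(C)/[C:2]([CH:1]=[O:5])=[C:4](\C)[O:8][C:6](C)=O`

Taken from left to right as drawn, the one reaction is a 1,5-shift of an acyl group between the two oxygens of an enol ester of a 1,3-dicarbonyl compound and so is the other.

Both reactions share one chain of five atoms, O5, C1, C2, C4 and O8, with one acetyl group, whose carbonyl carbon is C6, attached at an end of it. On the left-hand side of each reaction stands an enol acetate: O5 carries the acetyl group, C1 carries O5 and a hydrogen, and C2 carries a methyl ketone, with C4 as its carbonyl carbon and O8 as its oxygen. On the right-hand side stands a different enol acetate: O8 carries the acetyl group, C4 carries O8 and the methyl, and C1 and O5 make up an aldehyde. O8-C6 forms and O5-C6 breaks. From left to right, C4-C2 rises to a double bond, C1-O5 rises to a double bond, O8-C4 drops to a single bond and C2-C1 drops to a single bond. The one group that is changed stands on C2: a cyanomethyl group in the cyanomethyl member, a trimethylsilyl group in the trimethylsilyl member. On both sides it sits directly on C2, an atom whose bonds change, next to C1 and C4, and further off from O5, O8 and C6. In the cyanomethyl member a methylene carbon joins it to C2, with the cyano group beyond that carbon; in the trimethylsilyl member silicon is the joining atom.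

For both members the reaction energy is taken between the reactant and the product, each at its lowest located minimum, right-hand side less left-hand side; at neither level is a structure relaxed again: reactants and products stand as optimised at B3LYP-D3(BJ)/def2-SVP; two reaction energies within 1.0 kcal/mol of each other are too close to call; otherwise the more negative one is named as the lower; only the level changes; the reaction energies stay electronic and in the gas phase.

At B3LYP-D3(BJ)/def2-SVP the cyanomethyl member shows a reaction energy of 3.8 kcal/mol, the trimethylsilyl member one of 7.9 kcal/mol: a difference of 4.1 kcal/mol, and the cyanomethyl member lies lower.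

The cyanomethyl member has a reaction energy of 3.8 kcal/mol at ωB97M-V/def2-TZVP, the trimethylsilyl member one of 7.4 kcal/mol: the cyanomethyl member is lower in reaction energy by 3.6 kcal/mol.

On paper, the trimethylsilyl member's reaction forwards and the cyanomethyl member's backwards add up to an exchange, whose energy is the trimethylsilyl member's reaction energy less the cyanomethyl member's.

On going from B3LYP-D3(BJ)/def2-SVP to ωB97M-V/def2-TZVP the reaction energy of the cyanomethyl member shifts by 0.0 kcal/mol, the one of the trimethylsilyl member by -0.5 kcal/mol; the difference was +4.1 kcal/mol and becomes +3.6 kcal/mol: a change of 0.5 kcal/mol.

From 234 reactions of this class 310 pairs were formed and counted: 0.3 kcal/mol is the median size of a difference's change, 0.3 kcal/mol that of a reaction energy's shift; in eight pairs out of ten the change is 0.8 kcal/mol or less; a lower member is named at B3LYP-D3(BJ)/def2-SVP in 83 pairs; at ωB97M-V/def2-TZVP that member stays lower in 56, gives way in none, and the call is too close in 27; this pair is part of that count.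

For one more pair from the class, take the difference at ωB97M-V/def2-TZVP to be its value at B3LYP-D3(BJ)/def2-SVP: within 0.8 kcal/mol of that value eight times out of ten; of the 83 ranked pairs the ranking survives in 56; here the difference is no steadier than a single reaction energy, whose median shift is 0.3 kcal/mol against 0.3 kcal/mol; what is measured is the change of level, not the error of either level.

Held against that rule, this pair's difference changes by 0.5 kcal/mol, within the rule's 0.8 kcal/mol; the cyanomethyl member stays the lower member, at B3LYP-D3(BJ)/def2-SVP and at ωB97M-V/def2-TZVP.

How often such an estimate holds was counted on some computed cases of the class; for further cases it may hold less often.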